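The cyclopropyl member: `CC[C@@:3]1(C2CC2)[CH2:1][C:8](=O)[O:9]1>>CC[C:3](C1CC1)=[CH2:1].O=[C:8]=[O:9]`

The 3-chlorophenyl member: `CC[C@@:3]1(c2cccc(Cl)c2)[CH2:1][C:8](=O)[O:9]1>>CC[C:3](c1cccc(Cl)c1)=[CH2:1].O=[C:8]=[O:9]`

Taken from left to right as drawn, the one reaction is a loss of carbon dioxide from a beta-lactone ([2+2] cycloreversion to an alkene) and so is the other.

What stays the same in both: the left-hand side is one molecule, a four-membered ring running C1, C3, O9, C8 and back to C1. C1 is a ring methylene, C8 carries a carbonyl oxygen outside the ring, and C3 carries an ethyl group plus the group that varies. The right-hand side is two molecules in each case, an alkene and carbon dioxide. Gone on the right are two bonds of the ring, C1-C8 and C3-O9. New on the right: C1-C3 rises to a double bond, with C1 as the methylene end of the alkene, and O9-C8 rises to a double bond, with C8 standing between two doubly bonded oxygens in carbon dioxide. One group is changed: the cyclopropyl member has a cyclopropyl group on C3, and the 3-chlorophenyl member has a 3-chlorophenyl group there. On the left that group sits directly on C3, a ring atom bonded to O9 and C1. On the right it sits on the same atom, now an alkene carbon. In the 3-chlorophenyl member the chlorine is further off, on the ring carbon meta to the attachment.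

Right-hand side less left-hand side, taken between the separate, relaxed molecules of the two sides: that is either member's reaction energy; at neither level is a structure relaxed again: reactants and products stand as optimised at B3LYP-D3(BJ)/def2-SVP; neither the kind of energy nor the medium changes: each number is an electronic reaction energy in the gas phase; two reaction energies within 1.0 kcal/mol of each other are too close to call; otherwise the more negative one is named as the lower.

Taken at M06-2X/def2-TZVP, the reaction energy is -5.5 kcal/mol in the cyclopropyl member's case and -8.2 kcal/mol in the 3-chlorophenyl member's: a difference of 2.7 kcal/mol, and the 3-chlorophenyl member lies lower.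

For the reaction energy at ωB97M-V/def2-TZVP the calculation returns -3.9 kcal/mol for the cyclopropyl member and -6.2 kcal/mol for the 3-chlorophenyl member, so that the 3-chlorophenyl member lies 2.3 kcal/mol lower.

The 3-chlorophenyl member's reaction energy less the cyclopropyl member's equals the energy of an exchange on paper, in which the 3-chlorophenyl member's reaction runs forwards and the cyclopropyl member's backwards.

The shifts from M06-2X/def2-TZVP to ωB97M-V/def2-TZVP are +1.6 kcal/mol (the cyclopropyl member) and +2.0 kcal/mol (the 3-chlorophenyl member); with its sign, the difference is -2.7 kcal/mol before and -2.3 kcal/mol after the change, 0.4 kcal/mol apart.

For this class the count runs over 196 pairs, which draw on 106 reactions: signs aside, the median is 1.7 kcal/mol for a reaction energy's shift and 0.3 kcal/mol for a difference's change, and 0.5 kcal/mol bounds the change in eight pairs out of ten; ranking is possible at M06-2X/def2-TZVP for 140 pairs: at ωB97M-V/def2-TZVP the ranking comes out the same in 137, opposite in none, too close to call in 3; this pair was itself counted.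

If the pair is a new one of this class, estimate the difference at ωB97M-V/def2-TZVP by the one at M06-2X/def2-TZVP; eight times out of ten the two lie within 0.5 kcal/mol; the ranking is kept in 137 of 140 ranked pairs; for a single reaction energy the median shift is 1.7 kcal/mol, two times the difference's 0.3 kcal/mol or more; whether either level is right in itself, these counts do not say.

This pair's own difference changes by 0.4 kcal/mol between the two settings, within the rule's 0.5 kcal/mol; at M06-2X/def2-TZVP as at ωB97M-V/def2-TZVP, the lower reaction energy belongs to the 3-chlorophenyl member.

How often such an estimate holds was counted on some computed cases of the class; for further cases it may hold less often.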